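`C1CC[C:6]([CH3:8])([N+:4](=[O:5])[O-:3])C1`

In the reactant, one ring carbon, C6, carries both a nitro group and a methyl group, and C6 holds no hydrogen of its own. The reaction as drawn is `C1CC[C:6]([CH3:8])([N+:4](=[O:5])[O-:3])C1>>C1CC[C:6](=[CH2:8])C1.[N:4](=[O:5])[OH:3]`. As drawn, from left to right, this step is a five-centre loss of nitrous acid from a nitroalkane. On the left stands one molecule, `[CH3:8][C:6]1([N+:4](=[O:5])[O-:3])CCCC1`, whose ring has five carbons. Its methyl carbon is C8, and H8 is one of the three hydrogens on C8. The nitro group is N4 with two oxygens: O5 is drawn with a double bond, O3 with a single bond and a negative charge, and N4 has a positive charge. On the right stand two molecules: `[CH2:8]=[C:6]1CCCC1`, where C8 is now a methylene end on the ring, and nitrous acid, `[O:5]=[N:4][OH:3]`. The H8-O3 bond is new on the product side. The H8-C8 and C6-N4 bonds are gone. C8-C6 rises to a double bond, and N4-O3 stays a single bond as drawn.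

The energies are electronic, in the gas phase; both levels are run on one set of geometries, from B3LYP-D3(BJ)/def2-SVP; a reaction energy is the difference between the separate, relaxed molecules of the two sides. This step's reaction energy reads 23.6 kcal/mol at B3LYP/def2-SVP and 29.1 kcal/mol at B3LYP-D3(BJ)/def2-SVP; that is a shift of +5.5 kcal/mol. In this class, with 66 steps counted, the median shift is +4.7 kcal/mol and eight of ten fall between +3.8 kcal/mol and +6.8 kcal/mol; this step, one of those counted, lies inside that span. Given a further step of the class, add 4.7 kcal/mol to the value at B3LYP/def2-SVP, and the result estimates its reaction energy at B3LYP-D3(BJ)/def2-SVP, give or take 2.1 kcal/mol, that span's farthest reach from its median; what the margin covers is the shift's spread among the counted steps, not the error of either level. This step by the rule: 23.6 kcal/mol plus 4.7 kcal/mol comes to 28.3 kcal/mol, where B3LYP-D3(BJ)/def2-SVP gives 29.1 kcal/mol, a gap of 0.8 kcal/mol, inside the margin.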